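I start with what is drawn. The reactant is `FC(F)(F)/[CH:8]=[CH:6]\[O:2][CH2:9][CH:4]=[CH2:7]`. O2 sits in the middle of the chain. On one side it holds C6, and C6 is double-bonded to C8. C8 carries the trifluoromethyl group. On the other side O2 holds the methylene C9. C9 is joined to C4, and C4 is double-bonded to the terminal methylene C7. An allyl group and a vinyl group share one oxygen.

Now the product, `FC(F)(F)[C@H:8]([CH2:7][CH:4]=[CH2:9])[CH:6]=[O:2]`. C8 still carries the trifluoromethyl group, but it is now a stereocentre bonded to C7. C6 and O2 make up an aldehyde. C9 has become the terminal methylene of a new alkene.

I list the changes. C8-C7 forms. O2-C9 breaks. C6-O2 rises to a double bond. C9-C4 rises to a double bond. C8-C6 drops to a single bond. C4-C7 drops to a single bond. I count the atoms involved: O2, C6, C8, C7, C4, C9. In the calculation the reacting atoms form a ring of six atoms at the transition state, and its shape is a chair.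

My questions are these. Does the path hold an intermediate, or does it run through in one go? Where on the path does the transition state lie? Which of the two sigma bonds has come further there, the one that opens or the one that closes? How high is the barrier?

Two conventions, then I walk. For the bonds, bond orders are Wiberg bond orders in the IAO basis. For the energies, energies are given in electronic energy at B3LYP-D3(BJ)/def2-SVP in the gas phase, unless something else is named, and a barrier is counted from the minimum at the reactant end of the path.

On the make-up of the path, the path has a single stage. That leaves a walk with a single summit.

I take a point near the start of the stretch and look at the gap between C8 and C7 and at the link from O2 to C9. The calculation finds that at 4% of the stretch of the path in which the bonds change the electronic energy at B3LYP-D3(BJ)/def2-SVP in the gas phase is 13.3 kcal/mol above the minimum at the reactant end of the path, with C8-C7 at 2.70 Å (bond order 0.04), O2-C9 at 1.50 Å (0.85).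

Next I want the summit. As for its place, the transition state comes at 40% of the stretch of the path in which the bonds change. By another yardstick, judged by how far the bond changes have come, the transition state is central. I look at the same two bonds there, and at the transition state, O2-C9 is further along than C8-C7.

How high is it? The path's own summit means a barrier in electronic energy above the minimum at the reactant end of the path at B3LYP-D3(BJ)/def2-SVP in the gas phase that comes to 26.0 kcal/mol. A single-point energy on the same geometries yields a barrier in electronic energy above the minimum at the reactant end of the path at ωB97M-V/def2-TZVP//B3LYP-D3(BJ)/def2-SVP in the gas phase that comes to 32.0 kcal/mol.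

Where does each sigma bond pass its midpoint? For the bond that opens, O2-C9 is half changed at 36% of the stretch of the path in which the bonds change. For the bond that closes, C8-C7 is half changed at 55% of that stretch.

Now I go past the summit, toward the aldehyde. I look once again at the C8 to C7 distance and at what is left between O2 and C9. On the product side, at 76% of the stretch of the path in which the bonds change the electronic energy at B3LYP-D3(BJ)/def2-SVP in the gas phase is 11.6 kcal/mol above the minimum at the reactant end of the path, with C8-C7 at 1.94 Å (bond order 0.73), O2-C9 at 2.29 Å (0.10).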